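`CC[C:6](C(=O)OC)=[N+:5]=[N-:9].c1coc([C:2]#[CH:1])c1`

Student: The group on C2 of the alkyne varies over six members, so what changes along with the barrier?

Tutor: The ring of atoms in which the bonds change has five members: C6, N5, N9, C1 and C2. Look at the 2-furyl member as drawn: `CC[C:6](C(=O)OC)=[N+:5]=[N-:9].c1coc([C:2]#[CH:1])c1>>CC[C@:6]1(C(=O)OC)[N:5]=[N:9][CH:1]=[C:2]1c1ccco1`. The diazo partner `CC[C:6](=[N+:5]=[N-:9])C(=O)OC` is the same throughout, with C6 carrying an ethyl group and a methyl ester, and with a positive charge on N5 and a negative charge on N9. Two bonds form, C6-C2 and N9-C1, and they close the ring. C6-N5 drops to a single bond. C2-C1 is triple in the alkyne and double in the product.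

Now read what differs. C1 carries hydrogen in every member, and the varied group stands on C2, bonded directly to a reacting atom. Four members attach a ring with double bonds through a ring carbon. In the 2-furyl group that carbon is next to the ring oxygen, and in the 3-furyl group it is one atom further round. In the oxazol-2-yl alkyne `C#Cc1ncco1` it lies between oxygen and nitrogen, while the 4-pyridyl alkyne `C#Cc1ccncc1` has a six-membered ring with its nitrogen opposite the point of attachment. The other two members attach a saturated carbon that bears one hydrogen and two electronegative atoms: two oxygens in the 1,3-dioxolan-2-yl alkyne `C#CC1OCCO1`, two fluorines in the difluoromethyl alkyne `C#CC(F)F`.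

How high is the climb for each group? For all energies here, the setting, unless another is named: electronic energy, ωB97M-V/def2-TZVP//B3LYP-D3(BJ)/def2-SVP, the gas phase, with a barrier measured from the complex of the two partners. Put two of the ring groups side by side: the barrier in electronic energy above the complex of the two partners at ωB97M-V/def2-TZVP//B3LYP-D3(BJ)/def2-SVP in the gas phase for the oxazol-2-yl member, 21.4 kcal/mol, is lower than that for the 3-furyl member, 25.0 kcal/mol. The next pair brings in a fluorinated group: the barrier in electronic energy above the complex of the two partners at ωB97M-V/def2-TZVP//B3LYP-D3(BJ)/def2-SVP in the gas phase for the 4-pyridyl member, 24.2 kcal/mol, is higher than that for the difluoromethyl member, 20.2 kcal/mol. The remaining pair sets a furyl ring beside the saturated ring: the barrier in electronic energy above the complex of the two partners at ωB97M-V/def2-TZVP//B3LYP-D3(BJ)/def2-SVP in the gas phase for the 1,3-dioxolan-2-yl member, 21.1 kcal/mol, is lower than that for the 2-furyl member, 23.4 kcal/mol. Over all six, the calculation finds a range of 4.8 kcal/mol between the lowest and the highest value of the barrier in electronic energy above the complex of the two partners at ωB97M-V/def2-TZVP//B3LYP-D3(BJ)/def2-SVP in the gas phase in the series.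

We take one quantity at a time, beginning with the two ends of the path. In rising order of the reaction energy in electronic energy between the minima at the two ends of the path at ωB97M-V/def2-TZVP//B3LYP-D3(BJ)/def2-SVP in the gas phase: the oxazol-2-yl member, -46.5 kcal/mol, and the difluoromethyl member, -46.2 kcal/mol, and the 1,3-dioxolan-2-yl member, -45.8 kcal/mol, about the same; the 3-furyl member, -44.6 kcal/mol, and the 2-furyl member, -44.3 kcal/mol, about the same; the 4-pyridyl member, -41.6 kcal/mol.

Does the reaction energy go along with the barrier here?

Among the six members, in every pair that differs in both, the lower barrier in electronic energy above the complex of the two partners at ωB97M-V/def2-TZVP//B3LYP-D3(BJ)/def2-SVP in the gas phase goes with the lower reaction energy between the minima at the two ends of the path; in two further pairs the barrier differs though the reaction energy does not.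

Next come the new bonds at the transition state, beginning with the distance C6-C2. In rising order of the length of C6-C2 at the transition state: the 1,3-dioxolan-2-yl member, 2.27 Å, and the difluoromethyl member, 2.28 Å, and the oxazol-2-yl member, 2.30 Å, about the same; the 2-furyl member, 2.34 Å, and the 3-furyl member, 2.34 Å, and the 4-pyridyl member, 2.34 Å, about the same.

Does this distance go along with the barrier?

Among the six members, in every pair that differs in both, the lower barrier in electronic energy above the complex of the two partners at ωB97M-V/def2-TZVP//B3LYP-D3(BJ)/def2-SVP in the gas phase goes with the shorter C6-C2 distance at the transition state; in two further pairs the barrier differs though that distance does not.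

The other new bond is N9-C1. In rising order of the length of N9-C1 at the transition state: the 4-pyridyl member, 2.09 Å, and the 3-furyl member, 2.10 Å, and the 2-furyl member, 2.12 Å, and the oxazol-2-yl member, 2.12 Å, about the same; the 1,3-dioxolan-2-yl member, 2.20 Å, and the difluoromethyl member, 2.20 Å, about the same.

And does this second distance go along with the barrier?

Among the six members, in every pair that differs in both, the lower barrier in electronic energy above the complex of the two partners at ωB97M-V/def2-TZVP//B3LYP-D3(BJ)/def2-SVP in the gas phase goes with the longer N9-C1 distance at the transition state; in four further pairs the barrier differs though that distance does not.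

The remaining question concerns the transition state as a whole. The bond orders are of Wiberg's kind, in the IAO basis, at B3LYP-D3(BJ)/def2-SVP. Where on the path does it stand? In the calculation, the transition state is early in all six members. How do the two new bonds compare within each member? At the transition state of the 2-furyl member, N9-C1 and C6-C2 are about equally far along, and N9-C1 and C6-C2 are about equally far along at the transition state of the oxazol-2-yl member. The two groups with a saturated carbon on C2 give this: at the transition state of the difluoromethyl member, C6-C2 and N9-C1 are about equally far along, and at the transition state of the 1,3-dioxolan-2-yl member, C6-C2 and N9-C1 are about equally far along. For the 3-furyl ring, C6-C2 has made 26% of its change in bond order at the transition state of the 3-furyl member, and N9-C1 has made 32% of its change in bond order. For the 4-pyridyl ring, C6-C2 has made 26% of its change in bond order at the transition state of the 4-pyridyl member, and N9-C1 has made 32% of its change in bond order.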